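The bonds to make in `c1cc(cc2c1n(C[C:5]#[CH:4])cc2CN1CCCCC1)C.c1cc(ccc1C[N:3]=[N+:6]=[N-:2])F>>[n:3]1(Cc2ccc(F)cc2)[n:6][n:2][c:5](Cn2cc(c3cc(C)ccc23)CN2CCCCC2)[cH:4]1` are C4-N3 and C5-N2. The reaction is a cycloaddition of an azide to a terminal alkyne that gives the 1,4-triazole. Nothing in the drawing has to come apart: C4-C5 is the triple bond of the substrate, N3-N6 and N6-N2 form the azide chain, and all of these atoms stay joined in the product. The product carries a new five-membered ring.

What sits on the reacting atoms? C4 carries only its hydrogen. C5 carries a methylene group, and that methylene joins it to a ring nitrogen of the bicyclic core. The core also bears a methyl group and a piperidinylmethyl group. On the other partner, N3 carries the fluorobenzyl group, N6 in the middle has a formal positive charge, and N2 is the bare terminal nitrogen with a formal negative charge. Each partner therefore has two unlike ends, and the drawing pairs the carbon bearing hydrogen with the substituted nitrogen, and the substituted carbon with the bare nitrogen.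

With such unlike pairs, how far apart do the atoms of each new bond stand at the saddle point, and does one pair stand closer than the other? C4-N3 in the transition state, 2.14 Å, and C5-N2, 2.15 Å, are about the same. As a yardstick, the computation returns C4-N3 measuring 1.35 Å at the end of the path and C5-N2 at 1.36 Å at the end of the path.

What do the bond orders say about the same picture? Bond orders come next, and GFN2-xTB yielded charges and Wiberg bond orders. The new bonds appear as C4-N3 with a bond order of 0.25 at the saddle point and C5-N2 with a bond order of 0.26. Among the bonds that stay, the substrate has C4-C5 with a bond order of 2.59, and the fluorobenzyl azide has N3-N6 with a bond order of 1.47 and N6-N2 with a bond order of 2.09.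

Which partner gives charge to the other at this saddle point? The substrate has given up electron density at the saddle point, and the fluorobenzyl azide has taken up electron density at the transition state.

That leaves the energy. How high does the barrier lie, and where does the step finish?

Barriers count from the isolated molecules, in gas-phase electronic energy. The source of both energies and geometries is a neural network potential, OrbMol v2. The potential was fitted to ωB97M-V with def2-TZVPD. A small network taught on similar steps at the potential's target DFT level corrected geometries and energies alike. The two reactants face an activation barrier of 17.8 kcal/mol. For the whole step, the calculation yields a reaction energy that comes to -77.9 kcal/mol between the separate, relaxed molecules of both sides. The barrier comes from a single initial conformer.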